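`COc1ccc(/[CH:1]=[CH:6]/[O:4][CH2:3][C:9]#[CH:7])cc1>>COc1ccc([C@H:1]([CH:7]=[C:9]=[CH2:3])[CH:6]=[O:4])cc1`

`CCOC(=O)/[CH:1]=[CH:6]/[O:4][CH2:3][C:9]#[CH:7]>>CCOC(=O)[C@H:1]([CH:7]=[C:9]=[CH2:3])[CH:6]=[O:4]`

The two reactions shown share their class: either one, taken from left to right as drawn, is a propargyl Claisen-type [3,3]-sigmatropic rearrangement to an allene.

Both reactions have the same labelled chain on the left-hand side: C1 is double-bonded to C6, C6 bears O4, O4 is bonded to the methylene carbon C3, and C3 is bonded to C9, which is triple-bonded to the terminal carbon C7. The right-hand side of each reaction is an aldehyde, with C6 as its carbonyl carbon and O4 as its oxygen, and C1 bears an allene made up of C7, C9 and C3. For both members, C1-C7 is a new bond and O4-C3 is lost. C6-O4 rises to a double bond, and C1-C6 drops to a single bond. C3-C9 rises to a double bond, and C9-C7, triple on the left-hand side, is a double bond on the right-hand side. The one group that is changed sits on C1 on both sides, so it stands directly on an atom whose bonds change. In the 4-methoxyphenyl member, C1 is bonded to a carbon of a benzene ring that carries a methoxy group para to that bond. In the ethoxycarbonyl member, C1 is bonded to the carbonyl carbon of an ethyl ester.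

Neither the kind of energy nor the medium changes: each number is an electronic reaction energy in the gas phase; lower means further towards the negative; at 1.0 kcal/mol or less apart, two reaction energies are too close to call; the structures of reactants and products were optimised once, at B3LYP-D3(BJ)/def2-SVP, and both levels use them; both reaction energies are defined alike: the difference between the reactant and the product, each at its lowest located minimum, with the left-hand side subtracted. At B3LYP/def2-SVP the 4-methoxyphenyl member shows a reaction energy of -18.0 kcal/mol, the ethoxycarbonyl member one of -14.0 kcal/mol, so that the 4-methoxyphenyl member lies 4.0 kcal/mol lower. The 4-methoxyphenyl member's reaction energy at B3LYP-D3(BJ)/def2-SVP amounts to -20.4 kcal/mol, the ethoxycarbonyl member's to -15.9 kcal/mol: the 4-methoxyphenyl member is lower in reaction energy by 4.5 kcal/mol. The difference, the ethoxycarbonyl member's reaction energy less the 4-methoxyphenyl member's, is itself a reaction energy: that of a formal exchange, the ethoxycarbonyl member's reaction run forwards and the 4-methoxyphenyl member's run backwards. From B3LYP/def2-SVP to B3LYP-D3(BJ)/def2-SVP, -2.4 kcal/mol is the shift of the 4-methoxyphenyl member's reaction energy and -1.9 kcal/mol that of the ethoxycarbonyl member's; with its sign, the difference is +4.0 kcal/mol before and +4.5 kcal/mol after the change, 0.5 kcal/mol apart. The count for this class covers 79 pairs built from 54 reactions: signs aside, the median is 1.9 kcal/mol for a reaction energy's shift and 0.8 kcal/mol for a difference's change, and 1.5 kcal/mol bounds the change in eight pairs out of ten; a lower member can be named at B3LYP/def2-SVP in 72 pairs: at B3LYP-D3(BJ)/def2-SVP the same member is lower in 67, the other in none, and the call is too close in 5; this pair was itself counted. For a pair of the class that was not counted, the difference at B3LYP-D3(BJ)/def2-SVP can be put equal to the one at B3LYP/def2-SVP, a rule that is off by 1.5 kcal/mol or less eight times out of ten; in 67 of the 72 ranked pairs the lower member stays the same; the 0.8 kcal/mol of a difference compares with 1.9 kcal/mol for a reaction energy on its own: at least double; the 1.5 kcal/mol reflects how the differences scatter, not how accurate either level is. This pair: a change of 0.5 kcal/mol in the difference, within the 1.5 kcal/mol that covers eight pairs in ten; and the 4-methoxyphenyl member keeps the lower reaction energy from B3LYP/def2-SVP to B3LYP-D3(BJ)/def2-SVP.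

How often such an estimate holds was counted on some computed cases of the class; for further cases it may hold less often.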